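Read the groups off the drawing, where they sit around the sulfur and its neighbours: `N#CC[C@H:8]1[CH:6]=[CH:9][CH2:5][S:4]1(=O)=O>>N#CC/[CH:8]=[CH:6]\[CH:9]=[CH2:5].O=[S:4]=O`. As drawn, from left to right, this step is a cheletropic loss of sulfur dioxide from a 3-sulfolene to a diene.

S4 carries two oxygens, each drawn with a double bond, and its two remaining bonds go to carbon, one to C8 and one to C5. C8 is the substituted carbon: it bears one hydrogen and a methylene that holds the cyano group, and it is drawn as a stereocentre. C5 is a plain methylene, with two hydrogens and no substituent. Between these two carbons lie C6 and C9, each with one hydrogen, joined by the one carbon-carbon double bond of the starting molecule. S4, C8, C6, C9 and C5 make up a five-membered ring, and the cyano group stands outside it, separated from C8 by its methylene.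

Five bonds change, all of them between ring atoms. Neither the cyano group nor its methylene has a bond that changes. C8-S4 breaks, and C5-S4 breaks. S4 then holds its two oxygens alone and stands apart as sulfur dioxide, `O=S=O`. C8-C6 rises to a double bond, C9-C5 rises to a double bond, and C6-C9 drops to a single bond. What is new in `[CH2:5]=[CH:9]/[CH:6]=[CH:8]\CC#N` is an open chain with two carbon-carbon double bonds, ending in a methylene at C5. C8 now bears its hydrogen and the cyano-carrying methylene and is a stereocentre no longer, and that methylene and C9 are drawn on the same side of the new double bond at C8.

Both barriers count from the reactant at its lowest located minimum, at B3LYP-D3(BJ)/def2-SVP in the gas phase, with geometries and harmonic frequencies of that level; in this class one molecule passes through the saddle point. Vibrations keep half a quantum each even at absolute zero: the zero-point energy; its change on the way to the saddle point goes into the barrier. A correction of -2.1 kcal/mol leads from 25.0 kcal/mol in electronic energy to 22.9 kcal/mol with zero-point energy. Over 488 counted reactions of the class: a median of -2.0 kcal/mol, -2.2 kcal/mol to -1.7 kcal/mol for four in five. What to try on a further reaction of the class: take off 2.0 kcal/mol, allow a margin of 0.3 kcal/mol; at least four cases in five stayed inside that. Here: 25.0 kcal/mol less 2.0 kcal/mol leaves 23.0 kcal/mol, against 22.9 kcal/mol computed: 0.1 kcal/mol apart, inside the margin.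

How often such an estimate holds was counted on some computed cases of the class; for further cases it may hold less often.

With the geometries unchanged, a better level, ωB97M-V/def2-TZVP, gives this step an electronic barrier of 40.0 kcal/mol.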